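`O=c1o[cH:4][cH:3][cH:6][cH:2]1.CC/[CH:1]=[CH:7]/[N+](=O)[O-]>>CC[C@H:1]1[C@H:4]2OC(=O)[C@H:2]([CH:6]=[CH:3]2)[C@@H:7]1[N+](=O)[O-]`

`O=c1o[cH:4][cH:3][cH:6][cH:2]1.O=[N+]([O-])/[CH:7]=[CH:1]/C(F)(F)F>>O=C1O[C@@H:4]2[CH:3]=[CH:6][C@H:2]1[C@@H:7]([N+](=O)[O-])[C@@H:1]2C(F)(F)F`

One class holds both reactions shown: taken from left to right as drawn, either one is a Diels-Alder reaction of a 2-pyrone with an alkene.

In the ethyl member and the trifluoromethyl member alike, the left-hand side holds the same pyrone, a six-membered ring of C2, C6, C3, C4, a ring oxygen and a carbonyl carbon; C4 is bonded to the ring oxygen and C2 to the carbonyl carbon. Its partner in each member is an alkene with a double bond between C1 and C7 and a nitro group on C7. The right-hand side of each member is a single bicyclic molecule. Two bonds form, C2-C7 and C4-C1, and no bond breaks. C7-C1 drops to a single bond. C3-C4 drops to a single bond, and C2-C6 likewise drops to a single bond. C6-C3 rises to a double bond. A six-membered carbon ring now runs through C1, C4, C3, C6, C2 and C7, and the ester group, made up of the ring oxygen and the carbonyl carbon, bridges C4 and C2. The one group that is changed stands on C1: an ethyl group in the ethyl member, a trifluoromethyl group in the trifluoromethyl member. On the left-hand side, C1 is an alkene carbon doubly bonded to C7. On the right-hand side, C1 is a ring carbon singly bonded to C4 and C7. On both sides the group therefore sits directly on an atom whose bonds change.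

Structures are not part of the comparison: reactants and products are the gas-phase ones in both media; only the medium changes; the reaction energies stay electronic and at B3LYP-D3(BJ)/def2-SVP; lower means further towards the negative; at 1.0 kcal/mol or less apart, two reaction energies are too close to call; both reaction energies are defined alike: the difference between the separate, relaxed molecules of the two sides, with the left-hand side subtracted. In the gas phase the ethyl member shows a reaction energy of -25.3 kcal/mol, the trifluoromethyl member one of -30.5 kcal/mol; the trifluoromethyl member's reaction energy is the lower of the two, by 5.2 kcal/mol. The reaction energies in a conductor-like polarizable continuum model of toluene are -24.1 kcal/mol (the ethyl member) and -29.8 kcal/mol (the trifluoromethyl member): a difference of 5.7 kcal/mol, and the trifluoromethyl member lies lower. The difference, the trifluoromethyl member's reaction energy less the ethyl member's, is what a formal exchange would cost or give: the trifluoromethyl member's reaction forwards together with the ethyl member's backwards. Putting the conductor-like model of toluene in place of the gas phase shifts the ethyl member's reaction energy by +1.2 kcal/mol and the trifluoromethyl member's by +0.7 kcal/mol; the difference was -5.2 kcal/mol and becomes -5.7 kcal/mol: a change of 0.5 kcal/mol. For this class the count runs over 178 pairs, which draw on 125 reactions: the median shift of a reaction energy is 0.5 kcal/mol in size, the median change of a difference 0.2 kcal/mol; eight in ten differences change by 0.4 kcal/mol or less; ranking is possible in the gas phase for 124 pairs: in the conductor-like model of toluene the ranking comes out the same in 120, opposite in none, too close to call in 4; that count includes this pair. Given a further pair from this class, carry the difference in the gas phase over unchanged; eight times out of ten the difference in the conductor-like model of toluene lies within 0.4 kcal/mol of that; in 120 of the 124 ranked pairs the lower member stays the same; one reaction energy alone shifts by 0.5 kcal/mol in the median, at least double the 0.2 kcal/mol of a difference; the 0.4 kcal/mol reflects how the differences scatter, not how accurate the continuum model is. This pair: a change of 0.5 kcal/mol in the difference, outside the 0.4 kcal/mol that covers eight pairs in ten; in the gas phase as in the conductor-like model of toluene, the lower reaction energy belongs to the trifluoromethyl member.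

How often such an estimate holds was counted on some computed cases of the class; for further cases it may hold less often.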